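Start with what is drawn. The reactant `O[CH:7]([OH:9])[CH2:8]C[N:2]=[O:4]` is an open chain. At one end C7 carries two hydroxyl groups, one of them O9 with its hydrogen H9. Next to C7 sits the methylene carbon C8, then comes one further methylene group, and that group is bonded to the nitroso nitrogen N2, which is doubly bonded to O4. The products are `O[CH:7]=[O:9]` and `C1[N:2]([OH:4])[CH2:8]1`. To get there, C7-C8 breaks and O9-H9 breaks, while C8-N2 forms and O4-H9 forms. On the drawn structures C7-O9 rises to a double bond and N2-O4 drops to a single bond. The new link from C8 to N2 closes a three-membered ring made of N2, C8 and the methylene group between them, and N2 ends up carrying a hydroxyl group.

What would one expect from this picture alone? The forecaster reasoned that the new carbonyl group at C7 should be what pushes the cleavage along. It thought that building the small ring on nitrogen would be costly, and that N2 would have to reorganise while O4 takes up H9. The forecaster saw no charge, no strong base and no conjugation to help, so it expected a demanding climb. For the sequence, the forecaster pictured C7-C8 stretching before O9-H9 gives way, so that the hydrogen shift would come after the cleavage. It expected the ring closure to come at the end, beyond the saddle point, so that the path would fall into two stages. The saddle point itself should sit about midway, in the forecaster's view.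

Now to the computed path. Two conventions are needed at this point: what follows is electronic energy at B3LYP-D3(BJ)/def2-SVP in the gas phase wherever nothing else is named, with each barrier counted from the minimum at the reactant end of the path, and the charges are IAO charges and the bond orders are of Wiberg's kind, in the IAO basis.

The place to begin is the reactant end of the path, looking at how H9 stands between its two oxygens and how C8 stands between C7 and N2: at 2% of the stretch of the path in which the bonds change the electronic energy at B3LYP-D3(BJ)/def2-SVP in the gas phase is 22.6 kcal/mol above the minimum at the reactant end of the path, with C8-N2 at 2.21 Å (bond order 0.07), O4-H9 at 1.73 Å (0.07), C7-C8 at 1.69 Å (0.90), O9-H9 at 0.97 Å (0.79).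

The next thing to ask is where the top of the hill lies. In the calculation, the transition state lies at 53% of the stretch of the path in which the bonds change. On its position among the bond changes, the blind forecast that the transition state would be central holds: judged by how far the bond changes have come, the transition state is central. At that point the reacting atoms form a ring of six atoms, and C7-C8 is further along than O9-H9 at the transition state.

How high is the top? The path's own level has a barrier of 46.7 kcal/mol in electronic energy above the minimum at the reactant end of the path at B3LYP-D3(BJ)/def2-SVP in the gas phase. A single-point energy on the same geometries yields a barrier of 53.6 kcal/mol in electronic energy above the minimum at the reactant end of the path at ωB97M-V/def2-TZVP//B3LYP-D3(BJ)/def2-SVP in the gas phase. As for the height, the blind forecast of 48.0 kcal/mol for the barrier in electronic energy above the minimum at the reactant end of the path at B3LYP-D3(BJ)/def2-SVP in the gas phase was 1.3 kcal/mol too high, which counts as a hit.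

Beyond the top, the same four distances are worth a second look, with H9 and C8 each between an old and a new partner: at 74% of the stretch of the path in which the bonds change the electronic energy at B3LYP-D3(BJ)/def2-SVP in the gas phase is 32.5 kcal/mol above the minimum at the reactant end of the path, with C8-N2 at 1.83 Å (bond order 0.74), O4-H9 at 1.01 Å (0.69), C7-C8 at 2.34 Å (0.12), O9-H9 at 1.50 Å (0.17).

That leaves the question of sequence and of how the path is divided. For the carbon-carbon bond, C7-C8 is half changed at 47% of the stretch of the path in which the bonds change. For the bond from O9 to its hydrogen, O9-H9 is half changed at 56% of that stretch. The blind forecast that C7-C8 would change before O9-H9 along the path has the numbers leaning in its favour: they put C7-C8 ahead, though not by enough on every measure for a firm call. Regarding the number of stages, the forecast that the path would run in two stages does not hold: the path has a single stage.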